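`CS[C@@]1(C)C[C@H:7]2[CH:4]=[N:3][C@:8]1(C)[N:6]=[N:2]2`

C8-N6 and N2-C7 are the two bonds that have to break, and no new bond forms between atoms that were apart: C8-N3 rises to a double bond, C7-C4 rises to a double bond, C4-N3 drops to a single bond, and N6-N2 rises to a triple bond. As drawn, the whole change is `CS[C@@]1(C)C[C@H:7]2[CH:4]=[N:3][C@:8]1(C)[N:6]=[N:2]2>>CS[C@@]1(C)C[CH:7]=[CH:4][N:3]=[C:8]1C.[N:2]#[N:6]`.

The starting material is `CS[C@@]1(C)C[C@H:7]2[CH:4]=[N:3][C@:8]1(C)[N:6]=[N:2]2`, a neutral bridged bicycle. C7 and C8 are its bridgeheads, and three bridges of two atoms each run between them. Every pair of bridges closes a six-membered ring, so the skeleton holds three such rings.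

One bridge is the azo unit, with N2 on C7 and N6 on C8. The second is the imine unit, with C4 on C7 and N3 on C8. The third is saturated: a methylene carbon on C7 and, on C8, a quaternary carbon that carries a methyl group and a methylthio group.

The two bridgeheads carry different groups. C7 has one hydrogen. C8 has a methyl group and no hydrogen, and its other neighbours are N3, N6 and the quaternary carbon. C4 has one hydrogen.

Two molecules come out. One is dinitrogen, `[N:2]#[N:6]`, made of N2 and N6. The other is `CS[C@@]1(C)C[CH:7]=[CH:4][N:3]=[C:8]1C`, a single six-membered ring with one nitrogen atom. Going round it, the ring runs from N3 to C8, on to the quaternary carbon, the methylene carbon, C7 and C4, and back to N3. C8 keeps its methyl group, and C7 and C4 keep their hydrogens. The quaternary carbon still carries its methyl and methylthio groups and stands next to C8, and it is the one stereocentre left in the product.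

A card of this reaction's class is counted over 40 reactions that we have computed ourselves, each with a path that joins its two ends; each is, as drawn, a retro-Diels-Alder loss of dinitrogen from the bicyclic adduct of an azine and an alkene; all of them start from the adduct of a 1,2,4-triazine and a 1,1-disubstituted alkene. A barrier counts from the minimum at the reactant end of the path; all energies are electronic, at ωB97M-V/def2-TZVP//B3LYP-D3(BJ)/def2-SVP in the gas phase. On the card the middle eight tenths of the barriers run from 9.3 kcal/mol to 11.2 kcal/mol, around a median of 10.2 kcal/mol. As an estimate for a member left out, the median of the others has a mean absolute error of 0.7 kcal/mol; for 100% of the members it lies within two kcal/mol. Made without this reaction, the estimate is 10.3 kcal/mol. Computed for this reaction itself, the barrier is 8.9 kcal/mol. Among the card's barriers this one lies under the lower end of the span that holds eight of ten. The estimate is 1.4 kcal/mol too high; this miss is larger than the card's mean error, 0.7 kcal/mol. At the saddle point, for C8-N6 eight of ten of the card's reactions have 1.80 Å to 1.87 Å, the card estimates 1.82 Å, and the calculation gives 1.81 Å; for N2-C7 eight of ten of the card's reactions have 1.77 Å to 1.84 Å, the card estimates 1.82 Å, and the calculation gives 1.80 Å. As judged by how far its bonds have changed, the saddle point is early.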